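Notes to self, azide plus alkyne. Structures as drawn: `Fc1ccc([N:6]=[N+:1]=[N-:3])cc1.c1ccc(C[C:9]#[CH:7])nc1>>Fc1ccc(-[n:6]2[n:1][n:3][cH:7][c:9]2Cc2ccccn2)cc1`. N6 is the azide nitrogen bearing the para-fluorophenyl ring. N3 is the terminal azide nitrogen, and N1 stands between the two. C7 is the alkyne end carrying hydrogen. C9 is the inner alkyne carbon, and it carries the methylene group that leads to the pyridine ring. The step drawn here, read from left to right, is a 1,3-dipolar cycloaddition of an azide to an alkyne. N6-C9 forms and N3-C7 forms. The product has a new five-membered ring. The fluorophenyl ring and the methylene group stand on neighbouring ring atoms there, N6 and C9.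

From these structures the forecaster expected a slow thermal addition that needs heating. It expected the aryl group on the azide to lower the barrier a little through conjugation. The forecaster judged the para-fluorine nearly neutral and the remote pyridine unable to activate the triple bond. It expected a small upward push on the barrier from bringing the two substituents close. For the reaction energy the forecaster reasoned that two strong new bonds and an aromatic ring would more than repay the lost alkyne pi bond and the azide's charge separation. It expected the nearness of the two substituents in the product to trim a little from the release.

Now, how high is the barrier? The level is ωB97M-V/def2-TZVP//B3LYP-D3(BJ)/def2-SVP in the gas phase, the energies are given in electronic energy and a barrier is counted from the separated molecules, unless something else is named. The calculation finds a 16.9 kcal/mol barrier at ωB97M-V/def2-TZVP//B3LYP-D3(BJ)/def2-SVP in the gas phase, in electronic energy, above the separated molecules. On this barrier, the blind forecast of 25.0 kcal/mol for the barrier in electronic energy above the separated molecules at ωB97M-V/def2-TZVP//B3LYP-D3(BJ)/def2-SVP in the gas phase lies 8.1 kcal/mol over the calculated value.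

Next, the same saddle point through the kinds of energy. With zero-point energy the calculation has a 17.6 kcal/mol barrier at ωB97M-V/def2-TZVP//B3LYP-D3(BJ)/def2-SVP in the gas phase, in electronic energy with zero-point energy, above the separated molecules. Enthalpy gives a 17.2 kcal/mol barrier at ωB97M-V/def2-TZVP//B3LYP-D3(BJ)/def2-SVP in the gas phase, in enthalpy, above the separated molecules. Then free energy, where the step stands at a 31.1 kcal/mol barrier at ωB97M-V/def2-TZVP//B3LYP-D3(BJ)/def2-SVP in the gas phase, in free energy (harmonic, 1 atm), above the separated molecules. The treatment of low modes after Grimme gives each vibration an entropy between that of a harmonic oscillator and that of a free rotor, the softer the vibration the closer to the rotor, while zero-point energy and enthalpy stay harmonic. That treatment yields a 32.1 kcal/mol barrier at ωB97M-V/def2-TZVP//B3LYP-D3(BJ)/def2-SVP in the gas phase, in free energy (low modes after Grimme, 1 atm), above the separated molecules. Last comes the standard state. The molar standard state gives a 29.2 kcal/mol barrier at ωB97M-V/def2-TZVP//B3LYP-D3(BJ)/def2-SVP in the gas phase, in free energy (harmonic, 1 M), above the separated molecules. With the low modes treated after Grimme it gives a 30.3 kcal/mol barrier at ωB97M-V/def2-TZVP//B3LYP-D3(BJ)/def2-SVP in the gas phase, in free energy (low modes after Grimme, 1 M), above the separated molecules.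

So far the zero was the separated molecules. The other starting point is the complex that the two partners form, the minimum at the reactant end of the path. Here the calculation has a 25.3 kcal/mol barrier at ωB97M-V/def2-TZVP//B3LYP-D3(BJ)/def2-SVP in the gas phase, in electronic energy, above the complex of the two partners. The same zero under the low-mode treatment gives a 26.5 kcal/mol barrier at ωB97M-V/def2-TZVP//B3LYP-D3(BJ)/def2-SVP in the gas phase, in free energy (low modes after Grimme, 1 atm), above the complex of the two partners.

Where the step leads comes last. The path has a -64.4 kcal/mol reaction energy at ωB97M-V/def2-TZVP//B3LYP-D3(BJ)/def2-SVP in the gas phase, in electronic energy, between the minima at the two ends of the path. It also shows a -61.9 kcal/mol reaction energy at B3LYP-D3(BJ)/def2-SVP in the gas phase, in electronic energy, between the minima at the two ends of the path. The two sides give a -72.9 kcal/mol reaction energy at ωB97M-V/def2-TZVP//B3LYP-D3(BJ)/def2-SVP in the gas phase, in electronic energy, between the separate, relaxed molecules of the two sides. The blind forecast of -54.0 kcal/mol for the reaction energy in electronic energy between the separate, relaxed molecules of the two sides at ωB97M-V/def2-TZVP//B3LYP-D3(BJ)/def2-SVP in the gas phase lies 18.9 kcal/mol over the calculated value.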